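Question: how high is the barrier of the step `N#C[C@@H:5]1[C:6](=O)[CH:7]=[C:4]1c1ccoc1>>N#C/[CH:5]=[C:4](\c1ccoc1)[CH:7]=[C:6]=O`, and which number does the word barrier stand for here?

The ring of the reactant has four members. C5 carries the cyano group and one hydrogen, C4 carries the furyl ring, C6 is the ketone carbon, and C7 carries one hydrogen and is double-bonded to C4. On the way to the product, C6-C5 breaks, C6-C7 rises to a double bond, C4-C5 rises to a double bond and C7-C4 drops to a single bond.

The step drawn here, read from left to right, is an electrocyclic ring opening of a cyclobutenone to a vinylketene.

From the structures one would expect a step without charge separation. The forecaster reasoned that the barrier would depend on the cost of stretching C6-C5 against the relief of opening the ring. It thought that the cyano group on C5 would turn outward and take up some electron density, and that this should bring the barrier down from that of an unsubstituted ring. The forecaster assumed that the furyl ring on C4 would stay conjugated on both sides and would not change the barrier much. For the balance of the step, the forecaster argued that the relief of opening the ring would be offset by turning a strong single bond into a ketene double bond. It concluded that the conjugation of the open product would leave the step slightly uphill.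

Barriers are counted from the minimum at the reactant end of the path; unless something else is named they are given in electronic energy, in the gas phase, at ωB97M-V/def2-TZVP//B3LYP-D3(BJ)/def2-SVP. The calculation arrives at a 21.1 kcal/mol barrier in electronic energy above the minimum at the reactant end of the path at ωB97M-V/def2-TZVP//B3LYP-D3(BJ)/def2-SVP in the gas phase. As to the height of this saddle point, the blind forecast of 26.0 kcal/mol for the barrier in electronic energy above the minimum at the reactant end of the path at ωB97M-V/def2-TZVP//B3LYP-D3(BJ)/def2-SVP in the gas phase was 4.9 kcal/mol too high.

The kinds of energy come next. Zero-point energy is the vibrational energy that a molecule retains even in its lowest vibrational state. With this term included, the step shows a 19.7 kcal/mol barrier in electronic energy with zero-point energy above the minimum at the reactant end of the path at ωB97M-V/def2-TZVP//B3LYP-D3(BJ)/def2-SVP in the gas phase. Then comes a 19.7 kcal/mol barrier in enthalpy above the minimum at the reactant end of the path at ωB97M-V/def2-TZVP//B3LYP-D3(BJ)/def2-SVP in the gas phase. The thermal treatment of the vibrations yields a 19.8 kcal/mol barrier in free energy (harmonic, 1 atm) above the minimum at the reactant end of the path at ωB97M-V/def2-TZVP//B3LYP-D3(BJ)/def2-SVP in the gas phase. Handling the low modes separately yields a 19.7 kcal/mol barrier in free energy (low modes after Grimme, 1 atm) above the minimum at the reactant end of the path at ωB97M-V/def2-TZVP//B3LYP-D3(BJ)/def2-SVP in the gas phase. The other standard state brings a 19.8 kcal/mol barrier in free energy (harmonic, 1 M) above the minimum at the reactant end of the path at ωB97M-V/def2-TZVP//B3LYP-D3(BJ)/def2-SVP in the gas phase. Its counterpart for the low modes is a 19.7 kcal/mol barrier in free energy (low modes after Grimme, 1 M) above the minimum at the reactant end of the path at ωB97M-V/def2-TZVP//B3LYP-D3(BJ)/def2-SVP in the gas phase.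

Now the level of theory. Keeping the structures of the saddle point and of the minima on both sides as B3LYP-D3(BJ)/def2-SVP gave them, the barrier in electronic energy above the minimum at the reactant end of the path in the gas phase is 17.2 kcal/mol at B3LYP-D3(BJ)/def2-SVP, 16.0 kcal/mol at B3LYP-D3(BJ)/def2-TZVP, 20.3 kcal/mol at M06-2X/def2-TZVP, 21.9 kcal/mol at ωB97X-D/6-311+G(d,p) and 21.1 kcal/mol at ωB97M-V/def2-TZVP. Against the level of the geometries, in electronic energy in the gas phase, the change from B3LYP-D3(BJ)/def2-SVP to B3LYP-D3(BJ)/def2-TZVP//B3LYP-D3(BJ)/def2-SVP lowers the barrier, counted from the minimum at the reactant end of the path, by 1.2 kcal/mol. In a second comparison, in electronic energy in the gas phase, the change from B3LYP-D3(BJ)/def2-SVP to M06-2X/def2-TZVP//B3LYP-D3(BJ)/def2-SVP raises the barrier, counted from the minimum at the reactant end of the path, by 3.1 kcal/mol. In a third comparison, in electronic energy in the gas phase, the change from B3LYP-D3(BJ)/def2-SVP to ωB97X-D/6-311+G(d,p)//B3LYP-D3(BJ)/def2-SVP raises the barrier, counted from the minimum at the reactant end of the path, by 4.7 kcal/mol.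

The step has a reaction energy of -4.1 kcal/mol in electronic energy between the minima at the two ends of the path at B3LYP-D3(BJ)/def2-SVP in the gas phase. It closes with a reaction energy of -1.7 kcal/mol in electronic energy between the minima at the two ends of the path at ωB97M-V/def2-TZVP//B3LYP-D3(BJ)/def2-SVP in the gas phase. The blind forecast of 2.0 kcal/mol for the reaction energy in electronic energy between the minima at the two ends of the path at ωB97M-V/def2-TZVP//B3LYP-D3(BJ)/def2-SVP in the gas phase was 3.7 kcal/mol too high.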